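`Cc1nnc([S@+]([O-])C[C:3](c2ccc(F)cc2)=[O:1])s1.[RuH:5]<-1<-2<-3<-4<-56(<-[cH]7[cH]1[cH]2[cH]3[cH]5[cH]74)<-[NH2:6]CC[N]6S(C)(=O)=O`

Start with the organic partner, a ketone whose carbonyl carbon C3 carries a fluorophenyl ring on one side and, on the other, a methylene tied to a sulfinyl group with a methylthiadiazole at its end. It holds no bond to ruthenium and comes in as a separate molecule beside the hydride complex at Ru5. Here's the step, ketone plus ruthenium complex: `Cc1nnc([S@+]([O-])C[C:3](c2ccc(F)cc2)=[O:1])s1.[RuH:5]<-1<-2<-3<-4<-56(<-[cH]7[cH]1[cH]2[cH]3[cH]5[cH]74)<-[NH2:6]CC[N]6S(C)(=O)=O>>Cc1nnc([S@+]([O-])C[C@H:3](c2ccc(F)cc2)[OH:1])s1.[Ru:5]<-1<-2<-3<-4<-56([N](CC[NH:6]6)S(=O)(=O)C)<-[cH]6[cH]1[cH]5[cH]2[cH]4[cH]63`. At the start and at the end the two drawn molecules make up one complex. Both geometries and energies come from a neural network potential named OrbMol v2. In the starting complex Ru5 bears benzene and a mesylated ethylenediamine. Ru5 also carries H5 directly, and N6, the amine end of that diamine, carries H6, while the methanesulfonyl group sits on the other nitrogen. The step is the reduction of a carbonyl group by a ruthenium hydride and the amine bound beside it. As the drawing has it, C3-H5 and O1-H6 form, and Ru5-H5 and N6-H6 break. In the arrangement computed, the aromatic ring on C3 faces the ring ligand of Ru5.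

The forecaster was given the drawing, the kind of step, the method and a note on the starting form, but no number. The forecaster judged H5 strongly hydridic, with benzene and the amine nitrogen doing little to pull density off the metal, and it took H6 to be fairly acidic through coordination of N6. It reasoned that this pairing suited a cyclic, outer-sphere, concerted but asynchronous transfer, with the hydride moving ahead of the proton. It expected the sulfinyl methylene with its electron-poor thiadiazole and the fluorinated ring to make C3 more electrophilic, and it allowed that the sulfinyl oxygen accepted a hydrogen bond from the amine in the pre-complex. It judged the aryl ring against benzene a stabilising edge-to-face contact at the transition state, and, with the barrier counted from a bound minimum, it expected a low climb. It reasoned that the activated ketone tilted the balance of bonds downhill, helped by pi donation from the amido nitrogen N6 to the metal and a hydrogen bond to the new hydroxyl. From all this it expected an early-to-middle saddle point, with C3-H5 still long and Ru5-H5 only modestly stretched.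

On to the result. OrbMol v2 aims to copy ωB97M-V/def2-TZVPD; a small network taught at this level on like steps corrected the electronic energies. The electronic energies hold no zero-point energy, while a hydrogen moves in this step. Barriers count from the first minimum, in gas-phase electronic energy. The path crosses a saddle point 13.6 kcal/mol above the start. The barrier starts from one conformer and arrangement of the partners, and a lower one may exist. The end lies 3.0 kcal/mol above the start. On the barrier the forecaster gave 8.0 kcal/mol, which is 5.6 kcal/mol too low. For the end minus the start the guess stood at -4.0 kcal/mol, 7.0 kcal/mol too low.

Now the geometry at the top. At the transition state the hydride lies nearer to carbon than to the metal but still bridges both, and the proton is on the move. C3-H5 measures 1.19 Å in the transition state, and at the transition state Ru5-H5 is 2.02 Å. The guess for C3-H5 at the transition state, 1.55 Å, came out 0.36 Å too long. On Ru5-H5 at the saddle the forecaster named 1.73 Å, which is 0.29 Å too short. At the transition state O1-H6 is 1.39 Å, and at the saddle point N6-H6 reads 1.13 Å. O1-C3 measures 1.33 Å at the saddle point, and Ru5-N6 is 2.09 Å in the transition state. At the transition state the angle Ru5-H5-C3 comes to 147°, and at the transition state the angle N6-H6-O1 comes to 168°. Bond lengths at the start and the end are left out, as too few were checked. The path runs through to the alcohol, and it is less sure that no ion pair, with the hydride alone moved, lies on the way behind a saddle point of its own.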